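Given `Fc1ccc([N:5]=[N+:2]=[N-:6])cc1.CN(C)[C:3]#[N:7]>>CN(C)[c:3]1[n:5](-c2ccc(F)cc2)[n:2][n:6][n:7]1`, how far have the two new bonds come at the saddle point, and how high does that saddle point lie? The step drawn here, read from left to right, is a 1,3-dipolar cycloaddition of an organic azide to a cyano group. Partner A is `[N-:6]=[N+:2]=[N:5]c1ccc(F)cc1`, which bears N2, N5 and N6, and partner B is `CN(C)[C:3]#[N:7]`, which bears C3 and N7. N5, N2 and N6 form a chain in partner A, with a formal positive charge on N2 and a formal negative charge on N6, and a triple bond joins C3 to N7 in partner B. Two bonds form, N5-C3 and N6-N7, and they close a ring of five atoms: C3, N5, N2, N6 and N7. N5 carries the fluorinated benzene ring and C3 carries the dimethylamino group, while N6 and N7 carry no substituent. The formal charges of the chain are gone in the drawn product.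

What separates the reacting atoms at the saddle point? The optimised transition state is a ring of five reacting atoms, with 2.02 Å for N5-C3 and 2.00 Å for N6-N7 at the transition state. The same two bonds end up with an N5-C3 distance of 1.37 Å at the product end of the path and an N6-N7 distance of 1.35 Å. By bond order is meant the Wiberg bond order in the IAO basis, by charge the IAO charge, at B3LYP-D3(BJ)/def2-SVP. How far has each new bond come? N5-C3 has made 29% of its change in bond order at the transition state, and N6-N7 has made 32% of its change in bond order. The two forming bonds have made 30% of their change in bond order on average, with a synchronicity of 0.96 at the transition state. What remains of the bonds inside the partners at that point? The transition state has N5-N2 with a bond order of 1.36 at the transition state, N2-N6 with a bond order of 2.09 and C3-N7 with a bond order of 2.35. This is an early transition state, and along the path the bonds change in one stage.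

Which partner gives electrons? The gap from the HOMO of partner A to the LUMO of partner B at B3LYP-D3(BJ)/def2-SVP, 7.4 eV, is larger than the gap from the HOMO of partner B to the LUMO of partner A at B3LYP-D3(BJ)/def2-SVP, 5.5 eV. At the transition state the partners carry a net charge of -0.01 e on partner A at the transition state and a net charge of 0.01 e on partner B at the transition state. Atom by atom, the path runs from N5 with a charge of -0.27 e at the reactant end of the path to N5 with a charge of -0.19 e at the transition state. It also runs from C3 with a charge of 0.19 e at the reactant end of the path to C3 with a charge of 0.22 e at the transition state.

Now the energies: unless something else is named, barriers are counted from the complex of the two partners and given in electronic energy, in the gas phase, at ωB97X-D/def2-SVP//B3LYP-D3(BJ)/def2-SVP. What does it cost to bend each partner into shape? The electronic distortion energy of partner B at B3LYP-D3(BJ)/def2-SVP in the gas phase, 11.8 kcal/mol, is smaller than that of partner A, 25.6 kcal/mol. How high is the saddle point? The calculation gives a 32.8 kcal/mol barrier at ωB97X-D/def2-SVP//B3LYP-D3(BJ)/def2-SVP in the gas phase, in electronic energy, above the complex of the two partners. Where does the step end? Its balance is a -29.9 kcal/mol reaction energy at ωB97X-D/def2-SVP//B3LYP-D3(BJ)/def2-SVP in the gas phase, in electronic energy, between the minima at the two ends of the path.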